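Reading `CC(=O)[C:2]#[CH:4].C[S:7][OH:3]>>CC(=O)[C:2](=[CH2:4])[S@@:7](C)=[O:3]` as drawn, C2 of the triple bond carries an acetyl group, and C4 at the other end carries one hydrogen and nothing else. That molecule is a terminal alkyne with a methyl ketone right next to a reacting carbon. The other molecule is methanesulfenic acid: S7 bears a methyl group and a single bond to O3, and O3 bears H3. Three drawn changes to keep straight, all in this one step. The O3-H3 bond breaks, H3 goes over to C4 and the C4-H3 bond forms, and on the other alkyne carbon the C2-S7 bond forms. New in the product: C4 is a methylene end with two hydrogens, double-bonded to C2; C2 bears S7 beside the acetyl group; S7, a sulfoxide sulfur now, holds O3 by a double bond, as drawn.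

A card (a summary in numbers, counted over reactions of one class) of this reaction's class rests on 38 reactions that we have computed ourselves; each is, as drawn, a syn addition of a sulfenic acid to an alkyne over five centres, giving the vinyl sulfoxide; without exception they pair ethyne or a terminal alkyne with methanesulfenic acid or another sulfenic acid; they have 5 to 9 non-hydrogen atoms in all. Among the card's reactions the group on the triple bond and the group on the sulfur of a sulfenic acid change. A barrier counts from the separated molecules; all energies are electronic, at ωB97M-V/def2-TZVP//B3LYP-D3(BJ)/def2-SVP in the gas phase. 13.2 kcal/mol is the card's median barrier, and 8.6 kcal/mol to 15.7 kcal/mol holds eight of ten of its barriers. The card's test on itself: each member is left out in turn and given the median of the others; the mean absolute error is 1.9 kcal/mol, and 61% of the estimates lie within two kcal/mol. The card's estimate for this reaction, made without it, comes to 13.2 kcal/mol. Calculated, this reaction's barrier is 5.1 kcal/mol. Among the card's barriers this one lies under the lower end of the span that holds eight of ten. The estimate is 8.1 kcal/mol too high; this miss is larger than the card's mean error, 1.9 kcal/mol. At the saddle point, in eight of ten of the card's reactions C4-H3 measures between 1.43 Å and 1.59 Å; the card's estimate is 1.45 Å, the calculated length 1.72 Å; in eight of ten of the card's reactions C2-S7 measures between 2.32 Å and 2.42 Å; the card's estimate is 2.38 Å, the calculated length 2.32 Å; in eight of ten of the card's reactions O3-H3 measures between 1.08 Å and 1.17 Å; the card's estimate is 1.16 Å, the calculated length 1.04 Å.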